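`Fc1cc2[c:8]([C:3](=[O:7])[O-:5])[n:9][o:2][c:6]2cc1-c1ccncc1`

I look at two bonds, C3-C8 and N9-O2, in this reaction: `Fc1cc2[c:8]([C:3](=[O:7])[O-:5])[n:9][o:2][c:6]2cc1-c1ccncc1>>[O:7]=[C:3]=[O:5].Fc1cc([C:8]#[N:9])[c:6]([O-:2])cc1-c1ccncc1`. Both break, and the drawing marks no new bond between atoms that start apart.

As drawn, from left to right, this step is a Kemp decarboxylation, in which a 1,2-benzisoxazole-3-carboxylate loses carbon dioxide as the N-O bond breaks, drawn as one step.

I read the reactant next. `[O:7]=[C:3]([O-:5])[c:8]1[n:9][o:2][c:6]2cc(-c3ccncc3)c(F)cc12` has a five-membered ring fused to a benzene ring. C8 bears the carboxylate carbon C3. C3 carries O5, drawn with the negative charge, and O7, drawn with a double bond. N9 is bonded to O2, and O2 is bonded to C6 of the benzene ring. That benzene ring also carries a fluorine and a pyridine ring.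

Now I follow the atoms to the right-hand side. C3 leaves with both of its oxygens. O5-C3 rises to a double bond, and that gives carbon dioxide, `[O:7]=[C:3]=[O:5]`. O2 stays on C6 and now carries the negative charge. C8 and N9 stay joined, and C8-N9 is a triple bond in the cyano group of `[N:9]#[C:8]c1cc(F)c(-c2ccncc2)c[c:6]1[O-:2]`. The formal charge has moved from O5 to O2.

That settles the atoms. The energies are open. How high is the saddle point? From where do I count it? What do other levels give on the same geometries? What does the medium do to the barrier? I take these one at a time.

I need an energy now. Unless something else is named, an energy here is an electronic energy at ωB97M-V/def2-TZVP on geometries from B3LYP-D3(BJ)/ma-def2-SVP (with p functions on hydrogen) in a conductor-like polarizable continuum model of acetonitrile and a barrier is counted from the reactant at its lowest located minimum; the geometries were optimised in that medium too.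

I write the barrier down as a barrier that comes to 28.9 kcal/mol above the reactant at its lowest located minimum, in electronic energy at ωB97M-V/def2-TZVP//B3LYP-D3(BJ)/ma-def2-SVP (with p functions on hydrogen) in a conductor-like polarizable continuum model of acetonitrile.

Now the starting point. The reactant is a single species, and the path has a minimum of its own at the reactant end. I also write down a barrier that comes to 28.9 kcal/mol above the minimum at the reactant end of the path, in electronic energy at ωB97M-V/def2-TZVP//B3LYP-D3(BJ)/ma-def2-SVP (with p functions on hydrogen) in a conductor-like polarizable continuum model of acetonitrile.

Next comes the level. I keep the geometries and change the method. With the saddle point and the minima on both sides kept as optimised at B3LYP-D3(BJ)/ma-def2-SVP (with p functions on hydrogen), the barrier in electronic energy above the reactant at its lowest located minimum in a conductor-like polarizable continuum model of acetonitrile comes to 21.0 kcal/mol at B3LYP-D3(BJ)/ma-def2-SVP (with p functions on hydrogen), 18.2 kcal/mol at B3LYP-D3(BJ)/def2-TZVP, 30.0 kcal/mol at M06-2X/def2-TZVP, 27.5 kcal/mol at ωB97X-D/def2-TZVP and 28.9 kcal/mol at ωB97M-V/def2-TZVP. I write all five down and move on.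

The medium is the last thing to vary. I take three continua in turn. The barrier, counted from the reactant at its lowest located minimum, rises by 11.3 kcal/mol on the way from the gas phase into a conductor-like polarizable continuum model of dichloromethane, at B3LYP-D3(BJ)/ma-def2-SVP (with p functions on hydrogen), both on the geometries optimised in a conductor-like polarizable continuum model of acetonitrile, in electronic energy. Next, the barrier, counted from the reactant at its lowest located minimum, rises by 12.6 kcal/mol on the way from the gas phase into a conductor-like polarizable continuum model of acetonitrile, at B3LYP-D3(BJ)/ma-def2-SVP (with p functions on hydrogen), both on the geometries optimised in a conductor-like polarizable continuum model of acetonitrile, in electronic energy. Then, the barrier, counted from the reactant at its lowest located minimum, rises by 12.9 kcal/mol on the way from the gas phase into a conductor-like polarizable continuum model of water, at B3LYP-D3(BJ)/ma-def2-SVP (with p functions on hydrogen), both on the geometries optimised in a conductor-like polarizable continuum model of acetonitrile, in electronic energy.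

Where does the step lead? I close with its two end-to-end values.

The step has a reaction energy that comes to -23.2 kcal/mol between the minima at the two ends of the path, in electronic energy at B3LYP-D3(BJ)/ma-def2-SVP (with p functions on hydrogen) in a conductor-like polarizable continuum model of acetonitrile.

The step also has a reaction energy that comes to -24.1 kcal/mol between the minima at the two ends of the path, in electronic energy at ωB97M-V/def2-TZVP//B3LYP-D3(BJ)/ma-def2-SVP (with p functions on hydrogen) in a conductor-like polarizable continuum model of acetonitrile.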